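`CO[C@H:9]1[CH:8]=[C:3](c2ccccn2)[C:5]1=O>>CO/[CH:9]=[CH:8]\[C:3](c1ccccn1)=[C:5]=O`

`CO[C@H:9]1[CH:8]=[C:3](C=O)[C:5]1=O>>CO/[CH:9]=[CH:8]\[C:3](C=O)=[C:5]=O`

Taken from left to right as drawn, the one reaction is an electrocyclic ring opening of a cyclobutenone to a vinylketene and so is the other.

The 2-pyridyl member and the formyl member share one set of bond changes, on the same four carbons. On the left-hand side of each stands a four-membered ring of C3, C5, C8 and C9: C5 is the carbonyl carbon, C9 carries the methoxy group and a hydrogen, C8 carries a hydrogen, and C3 and C8 are joined by the ring's double bond. On the right-hand side of each stands an open chain with the methoxy group on C9 at one end and the carbonyl oxygen on C5 at the other. C5-C9 breaks, and the ring is gone. C3-C8 drops to a single bond. C5-C3 rises to a double bond, which gives the ketene unit with the carbonyl oxygen on C5. C8-C9 rises to a double bond. The one group that is changed is the substituent on C3: a pyridine ring joined through the carbon next to its nitrogen in the 2-pyridyl member, a formyl group in the formyl member. On both sides of both reactions this group sits directly on C3, an atom whose bonds change, in the ring on the left-hand side and in the chain on the right-hand side.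

The same structures, those optimised in the gas phase, are used in both media; for both members the reaction energy is taken between the reactant and the product, each at its lowest located minimum, right-hand side less left-hand side; reaction energies are ranked with their signs, the more negative being the lower, and not ranked at 1.0 kcal/mol or less apart; the level B3LYP-D3(BJ)/def2-SVP and electronic energy are common to the four reaction energies. In the gas phase, -7.5 kcal/mol is computed as the reaction energy of the 2-pyridyl member, -19.8 kcal/mol as that of the formyl member; the two differ by 12.3 kcal/mol, with the formyl member the lower. For the reaction energy in a conductor-like polarizable continuum model of acetonitrile the calculation returns -6.3 kcal/mol for the 2-pyridyl member and -18.6 kcal/mol for the formyl member, so that the formyl member lies 12.3 kcal/mol lower. Run the formyl member's reaction forwards and the 2-pyridyl member's backwards, on paper: the energy of that exchange is the formyl member's reaction energy less the 2-pyridyl member's. The step from the gas phase to the conductor-like model of acetonitrile changes the reaction energy of the 2-pyridyl member by +1.2 kcal/mol and that of the formyl member by +1.2 kcal/mol: the difference stays at -12.3 kcal/mol, the same to the tenth. The count for this class covers 275 pairs built from 256 reactions: the median sizes are 1.8 kcal/mol for the shift of a reaction energy and 0.5 kcal/mol for the change of a difference; in eight pairs out of ten the change stays at 1.0 kcal/mol or less; a lower member is named in the gas phase in 198 pairs; in the conductor-like model of acetonitrile that member stays lower in 184, gives way in none, and the call is too close in 14; this pair is part of that count. In the case of one more pair from this class, carry the difference in the gas phase over unchanged; eight times out of ten the difference in the conductor-like model of acetonitrile lies within 1.0 kcal/mol of that; the lower member stays the lower in 184 of 198 pairs that can be ranked; one reaction energy alone shifts by 1.8 kcal/mol in the median, at least double the 0.5 kcal/mol of a difference; agreement between the two settings is counted; the accuracy of the continuum model is a separate matter. In this pair the difference is the same to the tenth at both settings, within the rule's 1.0 kcal/mol; the formyl member stays the lower member, in the gas phase and in the conductor-like model of acetonitrile.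

How often such an estimate holds was counted on some computed cases of the class; for further cases it may hold less often.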